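Start from the drawing: `C[C:7](=[CH2:2])[C:9](F)=[CH2:1].c1coc(C[CH:8]=[O:5])n1>>C[C:7]1=[C:9](F)[CH2:1][O:5][C@H:8](Cc2ncco2)[CH2:2]1`. A methyl group sits on C7 and a fluorine on C9, the two inner carbons of the diene, whose methylene ends are C2 and C1. The aldehyde carbon C8 bears a methylene link to the oxazole ring, and O5 is its oxygen.

The step drawn here, read from left to right, is a hetero-Diels-Alder reaction of a diene with a heterodienophile.

Which bonds must change? Two bonds form, C2-C8 and C1-O5, and the product ring closes with six atoms. C7-C9 rises to a double bond, while C2-C7, C9-C1 and C8-O5 drop to single bonds.

How high should the climb be? The forecaster reasoned that an unactivated aldehyde would be a poor dienophile. It expected no great lowering of the barrier from the fluorine on C9. The forecaster thought the oxazolylmethyl arm on C8 would neither help nor hurt much. The forecaster assumed a thermal reaction with no Lewis acid to assist it.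

Where should the step end? The forecaster reasoned that three pi bonds would be traded for two sigma bonds and a new carbon-carbon pi bond. It expected the strong carbonyl pi bond to make the gain smaller than in an all-carbon cycloaddition. It expected the new carbon-oxygen sigma bond to leave the step clearly downhill all the same.

What does the calculation find for the climb? Here the level is ωB97M-V/def2-TZVP//B3LYP-D3(BJ)/def2-SVP in the gas phase, energies are told in electronic energy and a barrier is measured from the separated molecules, save where something else is named. The calculation gives a barrier that comes to 24.8 kcal/mol above the separated molecules, in electronic energy at ωB97M-V/def2-TZVP//B3LYP-D3(BJ)/def2-SVP in the gas phase. As for the barrier, the blind forecast of 27.5 kcal/mol for the barrier in electronic energy above the separated molecules at ωB97M-V/def2-TZVP//B3LYP-D3(BJ)/def2-SVP in the gas phase turned out 2.7 kcal/mol too high.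

From where else can the count start? The two partners also form a complex, a second starting point. The same saddle point then stands at a barrier that comes to 27.5 kcal/mol above the complex of the two partners, in electronic energy at ωB97M-V/def2-TZVP//B3LYP-D3(BJ)/def2-SVP in the gas phase. Counted from the complex of the two partners the barrier in electronic energy at B3LYP-D3(BJ)/def2-SVP in the gas phase is 4.3 kcal/mol higher than counted from the separated molecules. The depth of the complex is no sharp number here: in a double-zeta basis close partners borrow each other's basis functions, and that lowers both the complex and the transition state by a few kcal/mol against the separated molecules.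

What do other levels make of the same geometries? The barrier in electronic energy above the separated molecules in the gas phase, always with the saddle point and the minima on both sides as optimised at B3LYP-D3(BJ)/def2-SVP, comes to 17.9 kcal/mol at B3LYP-D3(BJ)/def2-SVP, 25.3 kcal/mol at M06-2X/def2-TZVP, 23.2 kcal/mol at ωB97X-D/6-311+G(d,p) and 24.8 kcal/mol at ωB97M-V/def2-TZVP. The geometry's own level serves as the reference for two shifts. From B3LYP-D3(BJ)/def2-SVP to M06-2X/def2-TZVP//B3LYP-D3(BJ)/def2-SVP the barrier, counted from the separated molecules, rises by 7.4 kcal/mol; both barriers are in electronic energy in the gas phase. Likewise, from B3LYP-D3(BJ)/def2-SVP to ωB97X-D/6-311+G(d,p)//B3LYP-D3(BJ)/def2-SVP the barrier, counted from the separated molecules, rises by 5.3 kcal/mol; both barriers are in electronic energy in the gas phase.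

Where does the step lead? The path ends with a reaction energy that comes to -23.4 kcal/mol between the minima at the two ends of the path, in electronic energy at B3LYP-D3(BJ)/def2-SVP in the gas phase. Next comes a reaction energy that comes to -24.8 kcal/mol between the minima at the two ends of the path, in electronic energy at ωB97M-V/def2-TZVP//B3LYP-D3(BJ)/def2-SVP in the gas phase. Beside these stands a reaction energy that comes to -28.3 kcal/mol between the separate, relaxed molecules of the two sides, in electronic energy at ωB97M-V/def2-TZVP//B3LYP-D3(BJ)/def2-SVP in the gas phase. The blind forecast of -22.0 kcal/mol for the reaction energy in electronic energy between the separate, relaxed molecules of the two sides at ωB97M-V/def2-TZVP//B3LYP-D3(BJ)/def2-SVP in the gas phase turned out 6.3 kcal/mol too high.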